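Both reactions start from the same skeleton. The methoxy member is `CO[C:7](N)([C-:8]=[NH2+:4])[C:9](N)=O`, the amino member `N[C:9](=O)[C:7](N)(N)[C-:8]=[NH2+:4]`. C7 is a carbon with four single bonds: one to the amide carbon C9, one to C8, one to an amino group, and one to the group that varies. C8 bears a formal negative charge and is doubly bonded to N4, which bears the formal positive charge.

What has to happen can be read from the methoxy case, `CO[C:7](N)([C-:8]=[NH2+:4])[C:9](N)=O>>CO/[C:7](N)=[C:8](/[C:9](N)=O)[NH2:4]`. C9-C7 breaks and C8-C9 forms, so the amide group moves from one carbon to its neighbour. In the drawn product C8-C7 rises to a double bond and C8-N4 drops to a single bond. At the transition state C7, C8 and C9 make a three-membered ring, with N4 outside it.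

Where does the change sit? The varied group stands directly on C7, the atom that gives up its bond to C9. In one member it is a methoxy group, in the other a second amino group.

What would one expect from the structures alone? The forecaster reasoned that C7 would become short of electrons while C9 leaves. It argued that a group on C7 able to push a lone pair toward that carbon should help the shift. The forecaster judged a nitrogen lone pair to be the stronger donor than an oxygen one, because nitrogen is the less electronegative atom. The forecaster also thought that the product double bond would gain from two nitrogen donors, and that the reactant with the methoxy group would sit in a more stabilised ground state. It therefore expected the amino member to have the lower barrier, by a moderate margin.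

For the energies, the level is ωB97M-V/def2-TZVP//B3LYP-D3(BJ)/def2-SVP in the gas phase and the energies are given in electronic energy, unless something else is named; a barrier is counted from the minimum at the reactant end of the path. On the order of the two members: the blind forecast that the amino member would have the lower barrier holds: the barrier in electronic energy above the minimum at the reactant end of the path at ωB97M-V/def2-TZVP//B3LYP-D3(BJ)/def2-SVP in the gas phase for the methoxy member, 23.8 kcal/mol, is higher than that for the amino member, 22.4 kcal/mol. As for the size of the difference, the blind forecast of 3.0 kcal/mol for the gap by which the amino member would lie below the other, both barriers taken in electronic energy above the minimum at the reactant end of the path at ωB97M-V/def2-TZVP//B3LYP-D3(BJ)/def2-SVP in the gas phase, came out 1.6 kcal/mol too large, which counts as a hit.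

From one member to the other, the barrier in electronic energy above the minimum at the reactant end of the path at ωB97M-V/def2-TZVP//B3LYP-D3(BJ)/def2-SVP in the gas phase of the methoxy member lies 1.4 kcal/mol above that of the amino member.

What of the two transition states? For what comes next, charges are IAO charges and bond orders are Wiberg bond orders in the IAO basis, at B3LYP-D3(BJ)/def2-SVP. On position along the path, the transition state is central in both members. The calculation finds that the two members are about the same in the mean share of their change in bond order that the two forming and breaking bonds have made, the charge on C8, the charge on C9 and the synchronicity, all at the transition state.

The atom that carries the varied group is C7. There the charge on C7 at the transition state of the methoxy member, 0.29 e, is more positive than that at the transition state of the amino member, 0.22 e.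

Where does the step end? At the product side, the reaction energy in electronic energy between the minima at the two ends of the path at ωB97M-V/def2-TZVP//B3LYP-D3(BJ)/def2-SVP in the gas phase for the amino member, -39.3 kcal/mol, and that for the methoxy member, -39.0 kcal/mol, are about the same.

At the level of the geometries themselves the methoxy member has a 21.5 kcal/mol barrier in electronic energy above the minimum at the reactant end of the path at B3LYP-D3(BJ)/def2-SVP in the gas phase for the methoxy member. The amino member shows a 19.7 kcal/mol barrier in electronic energy above the minimum at the reactant end of the path at B3LYP-D3(BJ)/def2-SVP in the gas phase for the amino member.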